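A: The forecaster saw the structures, the bonds that change, the level and the medium. Every number of the calculation stayed hidden from it.

B: Then start with the structures.

A: The step as drawn is `C/[C:6]([CH3:1])=[CH:8]/[C:2](C)=[N:7]/c1ccc(F)cc1>>C[C:6](=[CH2:1])/[CH:8]=[C:2](/C)[NH:7]c1ccc(F)cc1`.

A: The step drawn here, read from left to right, is a [1,5] sigmatropic shift of hydrogen from a methyl group, cis to the imine carbon and facing the lone pair of nitrogen, to the nitrogen of a 1-azadiene, giving a dienamine.

B: Read the atoms off for me.

A: On the left, C1 is a methyl carbon on C6 and carries H1. C6 also bears a second methyl group and is double-bonded to C8. C8 is joined to C2, which bears a methyl group and is double-bonded to N7, and N7 carries the fluorophenyl ring. In the same step H1-C1 breaks and H1-N7 forms. C1-C6 rises to a double bond, C6-C8 drops to a single bond, C8-C2 rises to a double bond and C2-N7 drops to a single bond.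

B: What would somebody with only that drawing expect for the cost?

A: The forecaster reasoned that H1-C1 would have to be largely broken at the transition state. It thought the lone pair and the electronegativity of nitrogen should lower the cost somewhat. It reasoned that the fluorophenyl ring could delocalize negative character building at N7. The forecaster thought that the methyl pattern at C6 should slightly stabilize radical character developing at C1, which is probably mistaken, as C6 is the middle carbon of the allyl unit, where the radical's orbital has a node. The forecaster guessed a barrier from that balance.

B: And the shape of the saddle point?

A: The forecaster judged the shift nearly thermoneutral and symmetric in look, so it expected a central transition state. The forecaster guessed lengths for H1-C1 and H1-N7 that would place H1 close to the midpoint of its journey.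

B: How high is the climb, then?

A: Here the level is ωB97M-V/def2-TZVP//B3LYP-D3(BJ)/def2-SVP in the gas phase, energies are told in electronic energy and a barrier is measured from the minimum at the reactant end of the path, save where something else is named. The calculation gives a barrier of 28.7 kcal/mol above the minimum at the reactant end of the path, in electronic energy at ωB97M-V/def2-TZVP//B3LYP-D3(BJ)/def2-SVP in the gas phase. The blind forecast of 34.0 kcal/mol for the barrier in electronic energy above the minimum at the reactant end of the path at ωB97M-V/def2-TZVP//B3LYP-D3(BJ)/def2-SVP in the gas phase came out 5.3 kcal/mol too high.

B: And the two ends of the path, set against each other?

A: For the whole step the computed figure is a reaction energy that comes to 5.3 kcal/mol between the minima at the two ends of the path, in electronic energy at ωB97M-V/def2-TZVP//B3LYP-D3(BJ)/def2-SVP in the gas phase. At this level and between these minima, the step is more uphill than the nearly thermoneutral shift the forecaster expected.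

B: Now the bond that breaks. How long does it get?

A: In the calculation it goes from H1-C1 at 1.10 Å at the reactant end of the path to H1-C1 at 1.39 Å at the transition state. The forecast of 1.38 Å for H1-C1 came out 0.01 Å too short, which counts as a hit.

B: The bond to nitrogen?

A: The optimised structures give H1-N7 at 1.02 Å at the product end of the path and H1-N7 at 1.31 Å at the transition state. The forecast of 1.32 Å for H1-N7 came out 0.01 Å too long, which counts as a hit.

B: What moves in the motion across the saddle?

A: The saddle point has a single imaginary frequency of 1754i cm-1. H1-C1 makes up 47% of the stretching of the two forming and breaking bonds in the imaginary mode, and H1-N7 makes up 53% of the stretching of the two forming and breaking bonds in the imaginary mode.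

B: And the chain of heavy atoms?

A: The bond orders are of Wiberg's kind, in the IAO basis and the charges are IAO charges, at B3LYP-D3(BJ)/def2-SVP. Along the carbons the computed structure has a bond order of 1.32 for C1-C6 at the transition state, a bond order of 1.32 for C8-C2 and a bond order of 1.45 for C6-C8. Next to them stands a bond order of 1.47 for C2-N7.

B: How far have the two bonds to H1 come?

A: They stand at a bond order of 0.45 for H1-C1 and a bond order of 0.44 for H1-N7. H1-C1 has covered 54% of the way to its product bond order, and H1-N7 has covered 50% of the way to its product bond order. The two forming and breaking bonds have made 52% of their change in bond order on average, with a synchronicity of 0.97 at the transition state. H1-C1 and H1-N7 are about equally far along at the transition state. The blind forecast that the transition state would be central holds: the saddle point is central.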